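`Fc1cccc([C@@H:6]2[CH:2]=[CH:9][CH2:7]2)c1>>Fc1cccc(/[CH:6]=[CH:2]/[CH:9]=[CH2:7])c1`

`c1ccc(C[C@H:6]2[CH:2]=[CH:9][CH2:7]2)cc1>>c1ccc(C/[CH:6]=[CH:2]/[CH:9]=[CH2:7])cc1`

The two reactions drawn here belong to one class: read from left to right, each is an electrocyclic ring opening of a cyclobutene.

Same in both: the 3-fluorophenyl member and the benzyl member each start from a cyclobutene, a ring of four carbons with one substituent. Reading the labels: the ring runs C6, C2, C9, C7 and back to C6, with the double bond at C2-C9, C7 as the methylene, and C6 as the carbon holding the substituent and one hydrogen. C6-C7 breaks, and that opens the ring. No new bond forms between atoms that were apart. Note for later: C6-C2 rises to a double bond, C9-C7 rises to a double bond, and C2-C9 drops to a single bond. The one thing changed is the group on C6, an atom of the breaking bond, so the group sits right on a reacting atom. In the 3-fluorophenyl member, a phenyl ring is bonded straight to C6 and carries fluorine meta to that attachment. In the benzyl member, a methylene stands between C6 and an unsubstituted phenyl ring. Each product is an open-chain diene: chain C6, C2, C9, C7, ending in a terminal methylene at C7, with the group on C6 trans to C9 across the C6-C2 double bond.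

The zero of both barriers is the reactant at its lowest located minimum; the numbers compared are electronic energies at B3LYP-D3(BJ)/def2-SVP; each structure is the one optimised in the gas phase, and the solvent model is laid on it by a single point; which barrier is the lower is said only for gaps over 1.0 kcal/mol.

The 3-fluorophenyl member's barrier stands at 27.6 kcal/mol and the benzyl member's at 33.4 kcal/mol in the gas phase, a gap of 5.8 kcal/mol with the 3-fluorophenyl member as the lower.

For the 3-fluorophenyl member the barrier in a conductor-like polarizable continuum model of acetonitrile is 27.5 kcal/mol, for the benzyl member it is 33.0 kcal/mol: the 3-fluorophenyl member has the lower one, by 5.5 kcal/mol.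

Going from the gas phase to the conductor-like model of acetonitrile, the barrier of the 3-fluorophenyl member moves by -0.1 kcal/mol, that of the benzyl member by -0.4 kcal/mol; the gap, the benzyl member's barrier less the 3-fluorophenyl member's, goes from +5.8 kcal/mol to +5.5 kcal/mol: a move of 0.3 kcal/mol.

Taking the counted pairs of the class together, 177 pairs of 120 reactions, a single barrier moves by a median of 0.2 kcal/mol, the gap of a pair by a median of 0.2 kcal/mol, signs left aside; eight of ten gaps keep within 0.4 kcal/mol; the order that is called in the gas phase, in 110 pairs, stands in the conductor-like model of acetonitrile in 108, is turned round in none and is too close to call in 2; this pair is among those counted.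

Turning to a further pair of the class, the gap in the conductor-like model of acetonitrile is estimated as the gap in the gas phase, plus or minus 0.4 kcal/mol in eight cases of ten; a barrier by itself moves by 0.2 kcal/mol in the median, no further than a gap (0.2 kcal/mol); what is counted is how the change of medium carries through a pair, not the error of the continuum model.

For this pair the gap's move is 0.3 kcal/mol: within the 0.4 kcal/mol of eight in ten; the order of the two holds, with the 3-fluorophenyl member the lower in the gas phase as in the conductor-like model of acetonitrile.

How often such an estimate holds was counted on some computed cases of the class; for further cases it may hold less often.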